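`Fc1cccc([CH2:3][OH:6])c1.C/[CH:9]=[N:4]/C>>Fc1cccc([CH:3]=[O:6])c1.C[CH2:9][NH:4]C`

`FC(F)[CH2:3][OH:6].C/[CH:9]=[N:4]/C>>FC(F)[CH:3]=[O:6].C[CH2:9][NH:4]C`

The two reactions shown share their class: either one, taken from left to right as drawn, is an uncatalysed transfer of two hydrogens from an alcohol to an imine.

The single change between the two structures is the group on C3: a 3-fluorophenyl ring in the 3-fluorophenyl member, a difluoromethyl group in the difluoromethyl member. The left-hand side of each reaction holds two molecules: an alcohol, whose C3 bears O6 and H3 and whose O6 bears H6, and an imine common to both members, with C9 double-bonded to N4. The right-hand side holds an aldehyde and an amine, and the amine is again common to both members. In both members the right-hand side has H3-C9 and H6-N4, two bonds absent on the left-hand side, and H3-C3 and O6-H6 are gone. C3-O6 rises to a double bond, and C9-N4 drops to a single bond. The changed group is bonded directly to C3, an atom whose bonds change, in the alcohol and in the aldehyde alike. Its fluorine atoms lie further off: in the difluoromethyl member two stand on the carbon attached to C3, and in the 3-fluorophenyl member one stands on the ring carbon meta to the carbon attached to C3. The group has no bond to C9 or N4 on either side.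

Right-hand side less left-hand side, taken between the separate, relaxed molecules of the two sides: that is either member's reaction energy; reactants and products keep their gas-phase structures, and the solvent model is applied to these in a single-point calculation; reaction energies are ranked with their signs, the more negative being the lower, and not ranked at 1.0 kcal/mol or less apart; only the medium changes; the reaction energies stay electronic and at B3LYP-D3(BJ)/def2-SVP. In the gas phase the reaction energy of the 3-fluorophenyl member is -8.1 kcal/mol and that of the difluoromethyl member 4.0 kcal/mol; the difference comes to 12.1 kcal/mol, and the lower value belongs to the 3-fluorophenyl member. In a conductor-like polarizable continuum model of acetonitrile, -7.0 kcal/mol is computed as the reaction energy of the 3-fluorophenyl member, 5.6 kcal/mol as that of the difluoromethyl member; the difference comes to 12.6 kcal/mol, and the lower value belongs to the 3-fluorophenyl member. The difference, the difluoromethyl member's reaction energy less the 3-fluorophenyl member's, is what a formal exchange would cost or give: the difluoromethyl member's reaction forwards together with the 3-fluorophenyl member's backwards. Putting the conductor-like model of acetonitrile in place of the gas phase shifts the 3-fluorophenyl member's reaction energy by +1.1 kcal/mol and the difluoromethyl member's by +1.6 kcal/mol; with its sign, the difference is +12.1 kcal/mol before and +12.6 kcal/mol after the change, 0.5 kcal/mol apart. The count for this class covers 133 pairs built from 123 reactions: 0.5 kcal/mol is the median size of a difference's change, 0.6 kcal/mol that of a reaction energy's shift; in eight pairs out of ten the change is 1.0 kcal/mol or less; 91 pairs can be ranked in the gas phase, and in the conductor-like model of acetonitrile the ranking is unchanged in 89, reversed in none and lost, as too close, in 2; this pair is part of that count. Looking ahead to the next pair of this class, the difference in the gas phase serves as the estimate in the conductor-like model of acetonitrile, to within 1.0 kcal/mol eight times out of ten; of the 91 ranked pairs the ranking survives in 89; one reaction energy alone shifts by 0.6 kcal/mol in the median, more than the 0.5 kcal/mol of a difference but short of double; agreement between the two settings is counted; the accuracy of the continuum model is a separate matter. In this pair the difference changes by 0.5 kcal/mol, within the rule's 1.0 kcal/mol; and the 3-fluorophenyl member keeps the lower reaction energy from the gas phase to the conductor-like model of acetonitrile.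

How often such an estimate holds was counted on some computed cases of the class; for further cases it may hold less often.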